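Student: What does the isopropyl radical do to this substrate, and what does the step cost?

Tutor: Let us begin with the drawing: `[CH2:4]=[C:1](C(O)=O)[C@@H]1C[C@@]2(C)C(C=C[C@@H]([C@@H]2C)O)=CC1=O.C[CH:5]C>>[C:1]([C@@H]1C[C@]2(C)[C@H]([C@H](C=CC2=CC1=O)O)C)(C(=O)O)[CH2:4][CH:5](C)C`. On the substrate, C1 and C4 are joined by a double bond. C4 is a methylene end, carrying two hydrogens and no other group. C1 carries a carboxylic acid group and is bonded to a ring carbon, and that ring carbon stands next to the ketone carbon of the ring. In the isopropyl radical, C5 holds the unpaired electron and bears two methyl groups and one hydrogen.

What happens here is an addition of a carbon radical to the methylene end of an alkene that bears a carbonyl group.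

Now compare the two sides of the drawing. One bond forms, C4-C5. C4-C1 turns into a single bond, and no bond breaks as drawn. In the product, C1 holds the unpaired electron, next to its carboxylic acid group.

That leaves three questions. How long is C4-C5 in the transition structure? How much has C4-C1 stretched there? And how large is the barrier?

Take the carbon pair of the old double bond. For it, the optimised structures have C4-C1 at 1.33 Å at the path's start, a C4-C1 distance of 1.35 Å at the saddle and a C4-C1 distance of 1.49 Å at the product end. Between the two carbons that become bonded, the calculation finds C4-C5 of length 2.38 Å at the saddle and a C4-C5 distance of 1.55 Å in the path's last minimum.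

Now for the energies. Behind both geometries and energies stands the neural network potential OrbMol v2. For the numbers below, barriers count from the complex of the two partners, as gas-phase free energy (Grimme's treatment of low modes, 298 K, 1 atm). The computation shows a barrier that comes to 3.2 kcal/mol. For the step as a whole, the computed figure is a reaction energy of -25.2 kcal/mol between the minima at either end. Only one starting conformer and arrangement of the partners was followed. The potential was trained to match ωB97M-V in def2-TZVPD.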